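How far does the barrier of a shift like this one move between two kinds of calculation, and what do I allow for on a next step of the same kind?

Let us begin with the groups on the reacting atoms in this step, `[H]/N=[CH:4]/[C:7](=[C:3](\N)NN)[NH2:2]>>[H]/N=[CH:4]/[C:3](N)(NN)[C-:7]=[NH2+:2]`. By its class are meant the steps of two public data sets, computed anew, that share its pattern of bonds formed, broken and changed in order between the same elements.

The reactant is an open chain with no formal charges, and at its centre stands the double bond between C3 and C7. C3 carries two nitrogen groups, an amino group and a hydrazinyl group. C7 carries the amino nitrogen N2 and the carbon C4. C4 belongs to an imine unit: it holds one hydrogen and a double bond to a nitrogen that bears a hydrogen of its own. So three of the four positions around the double bond hold nitrogen, and the fourth holds C4.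

Now take the step slowly. C4 carries its imine unit from C7 to the neighbouring carbon. The C7-C4 bond breaks and the C3-C4 bond forms, so one bond is made and one is lost. The imine unit stays as drawn, with C4 still holding its hydrogen. Two further bonds change in order. C3-C7 drops to a single bond. C7-N2 rises to a double bond. No hydrogen changes its atom, and the amino and hydrazinyl groups stay on C3. At the saddle point C3, C4 and C7 form a three-membered ring, and N2 lies outside it.

What is new in the product is this. C3 now bears four single bonds, to its two nitrogen groups, to C4 and to C7. C7 has two neighbours, C3 and N2, and carries a formal negative charge. N2 keeps its two hydrogens and carries a formal positive charge, and the molecule as a whole stays neutral.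

Geometries from B3LYP-D3(BJ)/def2-SVP; on them electronic energies in the gas phase, barriers from the minimum at the reactant end of the path. -1.0 kcal/mol: by so much this step's barrier moves from M06-2X/def2-TZVP, 62.7 kcal/mol, to ωB97M-V/def2-TZVP, 61.7 kcal/mol. The class's own record, 116 steps computed alike: a median move of -0.3 kcal/mol, eight of ten from -1.1 kcal/mol to +0.6 kcal/mol: this step lies inside that span. A small median move, -0.3 kcal/mol: what counts on a next step of this class computed alike is the allowance, 0.9 kcal/mol around the barrier at M06-2X/def2-TZVP with the median added: it held in eight of ten or more of these steps. For this step too the sum came within the allowance: 62.4 kcal/mol, 0.7 kcal/mol from its barrier at ωB97M-V/def2-TZVP; without the median added the miss is 1.0 kcal/mol; this step is one of the 116 steps counted.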